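The bonds to be made and broken can be read off the labelled reaction `C[NH:7][CH:8](C)[C:3](N)(N)[OH:1]>>C[NH:7][C:3](N)(N)[CH:8](C)[OH:1]`. What changes in this step is this: a carbon-nitrogen bond forms, a carbon-oxygen bond forms, a carbon-nitrogen bond breaks and a carbon-oxygen bond breaks; the class of this step holds steps that start from one molecule, taken from two public data sets and computed anew, that share one pattern of such changes with it. The class takes in which changing bonds share an atom and leaves out all else in a structure; in size the members go up to 9 non-hydrogen atoms. The reactant is a single open-chain molecule in which two neighbouring carbons, C3 and C8, carry the reacting groups. C3 bears the hydroxyl oxygen O1 and two unsubstituted amino groups, so it holds three heteroatoms and no hydrogen. C8 bears a methyl group, one hydrogen and N7, the nitrogen of a methylamino group, which carries one hydrogen of its own. No atom carries a formal charge as drawn. C3-O1 breaks and C8-N7 breaks, and C3-N7 forms and C8-O1 forms, all in the same step. At the saddle point C3, N7, C8 and O1 make up a ring of four atoms. The product has N7 on C3, which now bears three nitrogens and no oxygen, and O1 on C8, which now bears a hydroxyl group beside its methyl group and hydrogen. In this class one molecule passes through the saddle point; its barriers here are measured from the minimum at the reactant end of the path, at B3LYP-D3(BJ)/def2-SVP, gas phase, on that level's own geometries and harmonic frequencies. Vibrations keep half a quantum each even at absolute zero: the zero-point energy; its change on the way to the saddle point goes into the barrier. For this step the calculation gives 84.8 kcal/mol in electronic energy and 80.1 kcal/mol with zero-point energy: its correction is -4.7 kcal/mol. 104 steps of the class are counted: their median correction is -4.0 kcal/mol, and four of five run from -4.6 kcal/mol to -2.8 kcal/mol; this step's correction lies under that range. A margin of 1.2 kcal/mol around the electronic barrier less 4.0 kcal/mol took in at least four in five of these steps: keep it for a further step. The rule's answer for this step is 80.8 kcal/mol, the calculated barrier 80.1 kcal/mol; they part by 0.7 kcal/mol: inside the margin; the margin is the greater distance from the median to an end of the range, so a step past the end nearer the median may still fall inside it.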